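How far have the two bonds that must break stretched at the transition state of the step below? The step is written `C[C:7]1=[C:1](c2ccc(C#N)cc2)[CH2:5][O:6][S@:3](=O)[CH2:2]1>>C[C:7]([C:1](c1ccc(C#N)cc1)=[CH2:5])=[CH2:2].O=[S:3]=[O:6]`. The step drawn here, read from left to right, is a retro-hetero-Diels-Alder loss of sulfur dioxide from a sultine to a diene. The ring of the reactant has six atoms: C7, C1, C5, O6, S3 and C2. C7 carries a methyl group, C1 carries a phenyl ring bearing a cyano group, and S3 carries a further oxygen outside the ring. C2 and C5 are the two methylene carbons of the ring. Two bonds have to break, C2-S3 and C5-O6. In the drawn product, C2-C7 rises to a double bond, C1-C5 rises to a double bond, C7-C1 drops to a single bond, and O6-S3 rises to a double bond.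

C5 is bonded to the carbon with the aryl group, and C2 to the carbon with the methyl group. Do the two breaking bonds look alike at the saddle point? The reactant has C2-S3 at 1.88 Å at the reactant end of the path and C5-O6 at 1.45 Å. The saddle point, with a single imaginary frequency of 351i cm-1, shows 2.22 Å for C2-S3 and 1.99 Å for C5-O6 at the transition state.

How far has each bond come in electronic terms? Charges are IAO charges and bond orders are Wiberg bond orders in the IAO basis, at B3LYP-D3(BJ)/def2-SVP. In the calculation, the bond order of C2-S3 at the transition state, 0.45, is larger than that of C5-O6, 0.38. Put as progress, C2-S3 has made 48% of its change in bond order at the transition state, and C5-O6 has made 59% of its change in bond order. Which motion carries the system across the saddle point? Here, of the stretching of the two breaking bonds in the imaginary mode, C5-O6 makes up 75%. What happens to the charge on the oxygen that leaves with sulfur? The computed values are O6 with a charge of -0.57 e at the reactant end of the path and O6 with a charge of -0.69 e at the transition state.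

Where between reactant and product does the saddle point lie? This is a central transition state, and the path runs in one stage.

How high is the climb, and where does the step end? What follows is electronic energy at ωB97M-V/def2-TZVP on geometries from B3LYP-D3(BJ)/def2-SVP in the gas phase wherever nothing else is named, with each barrier counted from the reactant at its lowest located minimum. The reactant faces a 22.7 kcal/mol barrier in electronic energy above the reactant at its lowest located minimum at ωB97M-V/def2-TZVP//B3LYP-D3(BJ)/def2-SVP in the gas phase. The step ends with a reaction energy of 9.7 kcal/mol in electronic energy between the separate, relaxed molecules of the two sides at ωB97M-V/def2-TZVP//B3LYP-D3(BJ)/def2-SVP in the gas phase.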